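Look at `C[C:8](=[O:7])[C:6](C1CCC1)=[C:10]=[O:3].C[CH:2]=[O:9]>>C[C:8]1=[C:6](C2CCC2)[C:10](=[O:3])[O:9][C@H:2](C)[O:7]1` and find the bonds you have to make: O7-C2 and C10-O9. As drawn, from left to right, this step is a [4+2] cycloaddition of an alpha-oxoketene with a carbonyl compound to a 1,3-dioxin-4-one.

What are the two molecules? One is `C[C:8](=[O:7])[C:6](=[C:10]=[O:3])C1CCC1`, and it carries a ketene unit: C6 is double-bonded to C10, and C10 is double-bonded to O3. C6 also bears a cyclobutyl group and is singly bonded to C8, the carbonyl carbon of an acetyl group, whose oxygen is O7. The other, `C[CH:2]=[O:9]`, is acetaldehyde: C2 bears a methyl group and a hydrogen, and it is double-bonded to O9.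

Where do the new bonds go? You join O7 of the acetyl group to C2, and O9 of the aldehyde to C10. Each molecule therefore offers two reacting atoms: O7 and C10 on one side, C2 and O9 on the other.

And what do you have to undo? No bond breaks outright; the remaining changes are changes of order. O7-C8 drops to a single bond. C6-C10 drops to a single bond. C2-O9 drops to a single bond. C8-C6 rises to a double bond.

What is new in the product, `C[C:8]1=[C:6](C2CCC2)[C:10](=[O:3])[O:9][C@H:2](C)[O:7]1`? It has a six-membered ring of O7, C2, O9, C10, C6 and C8, with a double bond between C8 and C6. C2 is now a stereocentre bearing two ring oxygens, its methyl group and its hydrogen. C10 keeps O3 as a carbonyl oxygen and now bears O9 as well.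

Counted from the separated molecules: electronic energies, gas phase, geometries from B3LYP-D3(BJ)/def2-SVP throughout. This step's barrier reads 2.4 kcal/mol at B3LYP-D3(BJ)/def2-SVP and 6.3 kcal/mol at ωB97M-V/def2-TZVP, a move by +3.9 kcal/mol. For that change the class's median is +4.6 kcal/mol over 70 steps computed alike; eight of ten lie between +3.6 kcal/mol and +5.6 kcal/mol; this step lies inside that span. Add the class's median to a barrier at B3LYP-D3(BJ)/def2-SVP: in eight of ten or more of these steps the sum lay within 1.0 kcal/mol of the barrier at ωB97M-V/def2-TZVP; on a next step of the class allow for as much. On this step itself 2.4 kcal/mol with the median added gives 7.0 kcal/mol, 0.7 kcal/mol from the 6.3 kcal/mol at ωB97M-V/def2-TZVP: within that allowance; with nothing added the two barriers lie 3.9 kcal/mol apart; this step is one of the 70 steps counted.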